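The forecaster could see the drawn structures, the list of bonds that change, and the method to be used. It saw no energy, no distance and no bond order. What the drawing offers is this. The open chain `N/[CH:8]=[CH:6]/[CH:9]=[C:2](O)O` carries an amino group on C8 and two hydroxyl groups on C2, with C6 and C9 in between. The product `N[CH:8]1[C:2](O)(O)[CH:9]=[CH:6]1` is a ring of four carbons. C2-C8 forms. In the drawing C2-C9 drops to a single bond, C9-C6 rises to a double bond, and C8-C6 drops to a single bond. The amino group and the two hydroxyl groups stay where they are.

The forecaster reasoned that the two ends of the chain would have to twist toward each other to overlap. It reasoned that closing to a small ring should be costly, and that the open chain would give up its conjugation on the way. In the forecaster's view the amino group and the hydroxyl groups would both feed electron density into the chain and stabilise the open form. The forecaster argued that donors at both ends should offer no complementary push and pull to help the closure, and that they would repel somewhat across the new bond. It therefore expected a barrier above that of an unsubstituted chain. The forecaster thought the closure would cost energy overall, and it concluded that the saddle point should lie toward the product side. The new bond was expected to be stretched beyond a normal single bond yet already within contact distance, with the end carbons partly rotated.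

Now to the computed path. As for its outline, the path has a single stage, and the saddle point carries a single imaginary frequency of 481i cm-1. At that point the reacting atoms form a ring of four atoms. The distance between the two chain ends is the natural thing to ask about next: the optimised structure has C2-C8 at 2.14 Å at the transition state. The forecast of 2.15 Å for C2-C8 is 0.01 Å longer than the calculated value and counts as a hit. For reference, the closed ring shows C2-C8 at 1.60 Å at the product end of the path.

How high is the climb? A word on conventions: unless something else is named, an energy here is an electronic energy at ωB97M-V/def2-TZVP on geometries from B3LYP-D3(BJ)/def2-SVP in the gas phase, and a barrier is counted from the minimum at the reactant end of the path. The calculation finds a barrier in electronic energy above the minimum at the reactant end of the path at ωB97M-V/def2-TZVP//B3LYP-D3(BJ)/def2-SVP in the gas phase that comes to 40.1 kcal/mol. On that height, the blind forecast of 40.0 kcal/mol for the barrier in electronic energy above the minimum at the reactant end of the path at ωB97M-V/def2-TZVP//B3LYP-D3(BJ)/def2-SVP in the gas phase lies 0.1 kcal/mol under the calculated value and counts as a hit. Across the whole step the result is an 11.5 kcal/mol reaction energy in electronic energy between the minima at the two ends of the path at ωB97M-V/def2-TZVP//B3LYP-D3(BJ)/def2-SVP in the gas phase.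

What remains is where along the way the saddle point sits, and for that the bonding has to be counted. To fix the terms, by bond order is meant the Wiberg bond order in the IAO basis, by charge the IAO charge, at B3LYP-D3(BJ)/def2-SVP. The new link shows a bond order of 0.43 for C2-C8 at the transition state. Along the old chain the saddle point has a bond order of 1.22 for C2-C9, a bond order of 1.59 for C9-C6 and a bond order of 1.28 for C8-C6. The two end carbons can be followed by their charges as well. In the open chain there is C2 with a charge of 0.40 e at the reactant end of the path and C8 with a charge of -0.07 e. The same atoms then appear as C2 with a charge of 0.37 e at the transition state and C8 with a charge of -0.10 e. Measured against the finished bond, C2-C8 has covered 46% of the way to its product bond order. Regarding the position of the saddle point, the blind forecast that the transition state would be late does not hold: the transition state is central.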